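The ring of atoms in which the bonds change belongs to the step `CO[c:8]1o[cH:5][cH:9][cH:1]1.CCC/[CH:2]=[N:4]/C>>CCC[C@H:2]1[C@@H:5]2O[C@@:8](OC)([CH:1]=[CH:9]2)[N:4]1C`, and at the saddle point it holds six atoms: C5, C9, C1, C8, N4 and C2. The step drawn here, read from left to right, is a hetero-Diels-Alder reaction of a diene with a heterodienophile. In the drawn structures, the furan ring of the left-hand molecule carries a methoxy group on C8, and C5 is the other carbon joined to the ring oxygen. The second reactant has a propyl group on C2 and a methyl group on N4. Two bonds form, C5-C2 and C8-N4. C2-N4, C5-C9 and C1-C8 each drop to a single bond, and C9-C1 rises to a double bond. The methoxy group stays on C8 in the product, and the former ring oxygen now bridges C5 and C8. The saddle point is endo, with propyl as the reference group.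

The saddle point and the minima on both sides were optimised at B3LYP-D3(BJ)/def2-SVP, and every other level named here is a single point on those geometries. How high is the barrier, what does the reaction energy come to, and how far do these numbers differ from level to level? The setting, unless another is named: electronic energy, B3LYP-D3(BJ)/def2-SVP, the gas phase, with a barrier measured from the separated molecules. The calculation finds a barrier that comes to 24.3 kcal/mol in electronic energy above the separated molecules at B3LYP-D3(BJ)/def2-SVP in the gas phase. The step as a whole comes out with a reaction energy of -3.1 kcal/mol in electronic energy between the separate, relaxed molecules of the two sides at B3LYP-D3(BJ)/def2-SVP in the gas phase.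

What do the two numbers come to with another basis set? The next level differs in its basis set alone, and its single points yield a barrier that comes to 23.3 kcal/mol in electronic energy above the separated molecules at B3LYP-D3(BJ)/6-31G(d)//B3LYP-D3(BJ)/def2-SVP in the gas phase. For the step as a whole, the same single points yield a reaction energy of -3.9 kcal/mol in electronic energy between the separate, relaxed molecules of the two sides at B3LYP-D3(BJ)/6-31G(d)//B3LYP-D3(BJ)/def2-SVP in the gas phase.

What remains is a level that differs in both its functional and its basis set. Its single points give a barrier that comes to 25.6 kcal/mol in electronic energy above the separated molecules at M06-2X/6-311+G(d,p)//B3LYP-D3(BJ)/def2-SVP in the gas phase. The step as a whole then stands at a reaction energy of -6.8 kcal/mol in electronic energy between the separate, relaxed molecules of the two sides at M06-2X/6-311+G(d,p)//B3LYP-D3(BJ)/def2-SVP in the gas phase. How large is the shift in the barrier? With B3LYP-D3(BJ)/def2-SVP as the reference, M06-2X/6-311+G(d,p)//B3LYP-D3(BJ)/def2-SVP gives a barrier, counted from the separated molecules, that is 1.3 kcal/mol higher, in electronic energy in the gas phase.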